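Which bonds have to be made and broken in `C[C@@:9]1(C=O)[CH2:2][C:8](=O)[O:5]1>>C[C:9](C=O)=[CH2:2].O=[C:8]=[O:5]`?

The step drawn here, read from left to right, is a loss of carbon dioxide from a beta-lactone ([2+2] cycloreversion to an alkene).

Two bonds break: C2-C8 and C9-O5. No bond forms between atoms that were apart, for C2 and C9 are bonded on both sides, as are O5 and C8. C2-C9 rises to a double bond, and O5-C8 rises to a double bond.

What is the molecule on the left? It is a cyclic ester with a four-membered ring of C9, C2, C8 and O5, and C8 is its carbonyl carbon.

What stands on the right? There are two molecules. C8, O5 and the carbonyl oxygen make up carbon dioxide. C2 and C9 belong to the other molecule, an unsaturated aldehyde in which C2 is the terminal alkene carbon.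

What sits at the reacting atoms? C2 is a methylene carbon on both sides. C9 carries a methyl group and a formyl group. On the left C9 is a stereocentre; on the right it is an alkene carbon and the stereocentre is gone.

The two reaction energies told here are taken between the separate, relaxed molecules of the two sides, as the product side's energy less the reactant side's; in this class one molecule becomes two; a single level serves throughout, B3LYP-D3(BJ)/def2-SVP in the gas phase, for geometries and harmonic frequencies too; free energies are for ideal gases at 298.15 K, each species at 1 atm. For this step the calculation gives a reaction energy of -14.0 kcal/mol in electronic energy and of -27.1 kcal/mol in free energy: its correction is -13.1 kcal/mol. The entropy term alone comes to -11.7 kcal/mol: two molecules move and turn freely where one did, and what was vibration is now free motion; zero-point energy and thermal enthalpy make up the other -1.4 kcal/mol of the correction.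

Taking every class together, over 8,144 computed steps in which one molecule becomes two, none larger than 24 non-hydrogen atoms, the median of the corrections is -15.1 kcal/mol and four in five fall between -17.1 kcal/mol and -13.3 kcal/mol; for a similar step of a class not counted here: take 15.1 kcal/mol off its electronic reaction energy; margin 2.0 kcal/mol. That margin comes from the steps counted, most of which lose a small molecule, and does not hold for every class: many steps that split a molecule take off about 18 kcal/mol.

Within the class, over 172 counted steps, the correction has its median at -13.4 kcal/mol; -14.3 kcal/mol to -13.1 kcal/mol holds four of five; this step lies at the upper end of that range. Knowing the class sharpens the estimate: take 13.4 kcal/mol off the electronic reaction energy of a further step to reach the one in free energy, margin 0.9 kcal/mol (how far that range reaches from its median); it is the correction's spread that the margin measures: how accurate the reaction energy is at this level is another matter.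

The coarser rule, worked on this step, gives -29.1 kcal/mol where the calculation has -27.1 kcal/mol: 2.0 kcal/mol apart, inside the coarser rule's margin of 2.0 kcal/mol. Worked with the class's median, -14.0 kcal/mol less 13.4 kcal/mol comes to -27.4 kcal/mol, 0.3 kcal/mol from the computed -27.1 kcal/mol, inside the class's margin of 0.9 kcal/mol; here the class's rule comes nearer.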